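`O=[C:7]=[CH:4]F.CC(C)[CH:2]=[C:3]=O`

Before any energy, look at what sits on the four carbons that react. In one partner C4 carries a fluorine and a hydrogen, and it is double-bonded to C7, the middle carbon of the cumulated unit, which carries just an oxygen beside C4. In the other partner C2 carries an isopropyl group and a hydrogen, and it is double-bonded to C3, which again carries just an oxygen beside C2. So each partner brings one substituted end carbon and one middle carbon bound to oxygen. Written out with the labels, the reaction is `O=[C:7]=[CH:4]F.CC(C)[CH:2]=[C:3]=O>>CC(C)[C@H:2]1[C:7](=O)[C@@H:4](F)[C:3]1=O`. The step drawn here, read from left to right, is a [2+2] cycloaddition of two ketenes to a cyclobutane-1,3-dione.

Reading the drawing across, each end carbon is joined to the middle carbon of the other partner. Two bonds form, C4-C3 and C7-C2. C4-C7 and C2-C3 each drop to a single bond. C7 and C3 keep their oxygens and end up as ring ketone carbons, with the fluorine on C4 and the isopropyl group on C2. The drawn product holds a four-membered ring.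

From the structures alone one would expect the two partners to suit each other. The forecaster reasoned that the fluorine on C4 would draw density away and make C7 strongly electrophilic. It reasoned that the isopropyl group on C2 would release density and make C2 the most nucleophilic carbon present. The opening contact should therefore be C2 attacking C7, with charge building up on the fluorinated fragment. C7-C2 would then change first and C4-C3 would close only afterwards. The forecaster concluded that the path would run in two stages through a single transition state. It judged that this transition state would sit at a central position. The forecaster argued that the cumulated double bonds would give up favourable bonding before the new bonds paid back. It expected the polar match between the partners to lower that cost.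

Now to the calculation. Throughout, energies are given in electronic energy at B3LYP-D3(BJ)/def2-SVP in the gas phase, unless something else is named, and a barrier is counted from the complex of the two partners. For the bonds, by bond order is meant the Wiberg bond order in the IAO basis.

How high is the pass that the two partners have to cross? The calculation finds a barrier in electronic energy above the complex of the two partners at B3LYP-D3(BJ)/def2-SVP in the gas phase that comes to 4.7 kcal/mol. Right beside it stands a barrier in electronic energy above the complex of the two partners at ωB97M-V/def2-TZVP//B3LYP-D3(BJ)/def2-SVP in the gas phase that comes to 6.9 kcal/mol. For the height, the blind forecast of 27.0 kcal/mol for the barrier in electronic energy above the complex of the two partners at B3LYP-D3(BJ)/def2-SVP in the gas phase lies 22.3 kcal/mol over the calculated value.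

Where on the path does this pass lie? The transition state comes at 23% of the stretch of the path in which the bonds change. Look at the two new contacts at that spot. At 23% of the stretch of the path in which the bonds change the electronic energy at B3LYP-D3(BJ)/def2-SVP in the gas phase is 4.7 kcal/mol above the complex of the two partners, with C4-C3 at 2.88 Å (bond order 0.06), C7-C2 at 1.92 Å (0.45). The blind forecast that the transition state would be central does not hold: judged by how far the bond changes have come, the transition state is early.

Do the two new bonds change together or one after the other? Take each bond in turn and note where it reaches its mark. C7-C2 reaches half of its change at 24% of the stretch of the path in which the bonds change, and C4-C3 reaches half of its change at 66% of that stretch. In the structure at the pass, at the transition state, C7-C2 is further along than C4-C3. On the sequence, the blind forecast that C7-C2 would change before C4-C3 along the path holds: along the path C4-C3 lags behind C7-C2. Regarding the shape of the path, the forecast that the path would run in two stages does not hold: the path runs in one stage.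

Past the pass, the same two distances are the thing to watch, along with the energy against the complex. At 51% of the stretch of the path in which the bonds change the electronic energy at B3LYP-D3(BJ)/def2-SVP in the gas phase is 1.7 kcal/mol above the complex of the two partners, with C4-C3 at 2.44 Å (bond order 0.30), C7-C2 at 1.62 Å (0.78). The last place to read them lies in the closing part of the stretch. At 99% of that stretch the energy is -21.6 kcal/mol, with C4-C3 at 1.65 Å (bond order 0.83), C7-C2 at 1.54 Å (0.92). At 99% of that stretch the path is not yet at its end: the energy there lies 12.7 kcal/mol above the minimum at the product end of the path. For the step as a whole, the calculation shows a reaction energy in electronic energy between the minima at the two ends of the path at B3LYP-D3(BJ)/def2-SVP in the gas phase that comes to -34.3 kcal/mol.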